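`CC(=O)[C:4]#[N+:5][O-:3].C1CC1[C:8]#[CH:7]`

Which bonds between C4, N5, O3, C7 and C8 have to be made and broken in `CC(=O)[C:4]#[N+:5][O-:3].C1CC1[C:8]#[CH:7]>>CC(=O)[c:4]1[n:5][o:3][c:8](C2CC2)[cH:7]1`?

As drawn, from left to right, this step is a 1,3-dipolar cycloaddition of a nitrile oxide to an alkyne.

What does the left-hand molecule bring? It is a nitrile oxide, with a chain of three atoms: C4, N5 and O3. A triple bond joins C4 to N5, and a single bond joins N5 to O3. N5 carries a formal positive charge and O3 a formal negative charge, so the molecule as a whole is neutral. C4 bears an acetyl group, whose carbonyl stays as drawn on both sides of the arrow.

What does the right-hand molecule bring? It is a terminal alkyne, with a triple bond between C7 and C8. C7 bears a hydrogen atom, and C8 bears a cyclopropyl group.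

Which new bonds are needed? Two bonds form. C4-C7 joins the chain carbon of the nitrile oxide to the alkyne carbon that bears the hydrogen. O3-C8 joins the oxygen of the nitrile oxide to the alkyne carbon that bears the cyclopropyl group.

What becomes of the bonds already there? Nothing breaks, and every pair of atoms bonded in the reactants stays bonded. C4-N5 is drawn as a triple bond in the nitrile oxide and is a double bond in a Kekulé drawing of the product. C7-C8 is drawn as a triple bond in the alkyne and is a double bond in that same drawing.

What is new in the product? The two new bonds close a five-membered ring of three carbons, one nitrogen and one oxygen, and the formal charges on N5 and O3 are gone. The acetyl group stands on C4, the hydrogen on C7 and the cyclopropyl group on C8.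

Both barriers count from the separated molecules, at B3LYP-D3(BJ)/def2-SVP, with geometries and harmonic frequencies of that level, as ideal gases at 298.15 K and 1 atm each; in this class two molecules meet at the saddle point. The Gibbs free energy of activation is the electronic barrier plus the changes in zero-point energy and thermal enthalpy, plus the entropy term, which is minus the temperature times the change in entropy. This reaction's barrier: 4.7 kcal/mol in electronic energy, 16.5 kcal/mol in free energy; the correction is +11.8 kcal/mol. Two molecules become one unit at the saddle point, so free motion turns into vibration: the entropy term alone comes to +11.7 kcal/mol. 118 reactions counted for the class: a median correction of +13.4 kcal/mol, four in five between +11.8 kcal/mol and +15.2 kcal/mol; here it lies at the lower end of that range. Among these reactions a correction of +13.4 kcal/mol brought the electronic barrier to the one in free energy, within a margin of 1.8 kcal/mol, in at least four cases in five. Here: 4.7 kcal/mol plus 13.4 kcal/mol makes 18.1 kcal/mol, against 16.5 kcal/mol computed: 1.6 kcal/mol apart, inside the margin.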